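Student: If I see only the two structures, `[H]/N=[CH:8]/[O:9]/[C:1](C)=[N:4]/[H]` and `[H]/N=C/NC(C)=O`, how high would I put the barrier, and what does the transition state look like?

Let me answer with a forecast that was made from the structures alone, and then set the calculation beside it, item by item. The forecaster thought at once of a shift within one molecule, in which C8 would give up the oxygen O9 and take the nitrogen N4 of the same unit. It reasoned that the reacting atoms would have to close into a small ring with acute angles at C8. It pictured C8 as bridging between the two heteroatoms with a partial bond to each. The forecaster mistakenly judged the lone pair on N4, which in fact lies in the plane of the imine and outside its π bond, to be partly tied up in the double bond to C1, and so reasoned that N4 should be only a moderate nucleophile. The methyl group on C1 was thought to help the nitrogen only slightly. From these points the forecaster concluded that the barrier should be a costly one, even though it expected the product to be the more stable side. For the geometry it reasoned that both partial bonds would be long and close to one another in length, and it expected N4-C8 to be slightly the longer of the two. On the look of the transition state, the forecaster argued that the energy released would pull the saddle point toward the reactant side, while it thought that the ring would keep the two partial bonds alike. It concluded that the transition state would be central.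

Before the numbers, look at the labelled reaction yourself: `[H]/N=[CH:8]/[O:9]/[C:1](C)=[N:4]/[H]>>[H]/N=[CH:8]/[NH:4][C:1](C)=[O:9]`. In the reactant O9 links C1 and C8, and C1 carries a double bond to N4. In the product N4 links C1 and C8, and C1 carries a double bond to O9. So O9-C8 breaks and N4-C8 forms. Alongside this, C1-N4 drops to a single bond, and C1-O9 rises to a double bond. At the transition state the reacting atoms C1, N4, C8 and O9 form a ring of four atoms.

Bond orders (Wiberg, IAO basis) and IAO charges are ours, at B3LYP-D3(BJ)/def2-SVP on the geometries of the data set of Grambow, Pattanaik and Green, as is any energy named at that level. The saddle point and the energies at B97-D3/def2-mSVP are that set's own: enthalpies in the gas phase, each side as the set optimised it. The set checked that the motion of the imaginary mode fits the bonds that change, and it reports no path followed down from the saddle point. In the set the step runs the other way round, from the side told here as the product; the barrier at the set's level is counted from the set's own energies of the saddle point and of the side told here as the reactant.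

Take the breaking bond to begin with. The optimised structures have O9-C8 measuring 1.38 Å in the reactant and O9-C8 measuring 1.80 Å at the transition state. On this distance, the forecast of 1.90 Å for O9-C8 came out 0.10 Å too long, which counts as a hit.

Now the forming bond. At the saddle point the calculation finds N4-C8 measuring 1.88 Å, to be set beside N4-C8 measuring 1.39 Å in the product. The blind forecast of 1.95 Å for N4-C8 at the transition state came out 0.07 Å too long, which counts as a hit.

Lengths are one view of the saddle point, and bond orders are another. The ring there holds O9-C8 with a bond order of 0.48 and N4-C8 with a bond order of 0.47. The two bonds from C1 appear as C1-N4 with a bond order of 1.57 and C1-O9 with a bond order of 1.31. Expressed as shares of the change between the two sides, O9-C8 has made 52% of its change in bond order, and N4-C8 has made 42% of its change in bond order. For the pair as a whole, on average the two forming and breaking bonds stand at 47% of their change in bond order. As to where the saddle point stands between the two sides, the blind forecast that the transition state would be central holds: the saddle point is central.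

You may also ask where the charge sits. For the oxygen the computed values are O9 with a charge of -0.31 e in the reactant and O9 with a charge of -0.43 e at the transition state. The nitrogen appears as N4 with a charge of -0.49 e in the reactant and N4 with a charge of -0.42 e at the transition state. The migrating carbon shows up as C8 with a charge of 0.21 e in the reactant and C8 with a charge of 0.22 e at the transition state.

That leaves the energies, which was your opening question. Between the two sides the data set has a reaction energy of -21.9 kcal/mol. For the way back it has a reverse barrier of 53.3 kcal/mol above the product. In the direction told here the step has a barrier of 31.5 kcal/mol above the reactant. Regarding that height, the blind forecast of 36.0 kcal/mol for the barrier came out 4.5 kcal/mol too high.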